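What can be read off the drawing before any number is asked for? The reactant is `C=[C:8](/[N:7]=[CH:5]/C)[C:9](C)(O)[OH:1]`. C9 carries a methyl group and two hydroxyl groups; one of these is O1 with its hydrogen H1. C9 is bonded to C8, which also bears a terminal methylene group and the nitrogen N7. N7 is doubly bonded to C5, and C5 holds a hydrogen and a methyl group. The products are `C[C:9](O)=[O:1]` and `C=[C:8]=[N:7][CH2:5]C`.

Which bonds have to change? C5-H1 forms. O1-H1 breaks, and C9-C8 breaks as well. C9-O1 rises to a double bond, C8-N7 rises to a double bond, and C5-N7 drops to a single bond. The reacting atoms O1, H1, C5, N7, C8 and C9 form a ring of six atoms at the transition state.

What would one expect from these structures alone? The forecaster pictured a cyclic fragmentation that should pass over a single saddle point with no intermediate. It reasoned that the stretching of the carbon-carbon bond would free a lone pair on O1 to build the carbonyl group, and that the same motion would loosen the hydrogen and hand it toward C5. The forecaster concluded that C9-C8 should therefore change before C5-H1. For the height of the climb, the forecaster argued that the ring transfer should be geometrically easy and that the new carbonyl group should supply driving force. It thought that the cumulated product and the cleavage of a full sigma bond would count against this, so the barrier was expected to resemble that of the decarboxylation of a beta-keto acid. The transition state was expected to be central.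

Two conventions have to be known before the path can be followed. For the energies: unless something else is named, an energy here is an electronic energy at B3LYP-D3(BJ)/def2-SVP in the gas phase, and a barrier is counted from the minimum at the reactant end of the path. For the bonds: the bond orders are of Wiberg's kind, in the IAO basis.

Where do H1 and the two carbon atoms C8 and C9 stand on the reactant side of the path? In the calculation, 25% into the stretch of the path in which the bonds change, the electronic energy at B3LYP-D3(BJ)/def2-SVP in the gas phase stands at 31.9 kcal/mol above the minimum at the reactant end of the path; C5-H1 is 1.70 Å long (bond order 0.09), O1-H1 is 1.00 Å long (0.75), C9-C8 is 1.94 Å long (0.66).

Where along this stretch is the top? The optimised path says that the transition state comes at 49% of the stretch of the path in which the bonds change. On its position, the blind forecast that the transition state would be central holds: judged by how far the bond changes have come, the transition state is central.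

How high is that top? The path's own level yields a barrier in electronic energy above the minimum at the reactant end of the path at B3LYP-D3(BJ)/def2-SVP in the gas phase that comes to 45.4 kcal/mol. A single-point energy on the same geometry brings a barrier in electronic energy above the minimum at the reactant end of the path at ωB97M-V/def2-TZVP//B3LYP-D3(BJ)/def2-SVP in the gas phase that comes to 55.0 kcal/mol. Set against the first of these, the blind forecast of 28.0 kcal/mol for the barrier in electronic energy above the minimum at the reactant end of the path at B3LYP-D3(BJ)/def2-SVP in the gas phase lies 17.4 kcal/mol under the calculated value.

What has to be known about the sequence of the bond changes? For the carbon-carbon bond, C9-C8 reaches half of its change at 42% of the stretch of the path in which the bonds change; for the new bond to hydrogen, C5-H1 reaches half of its change at 52% of that stretch. The blind forecast that C9-C8 would change before C5-H1 along the path has the numbers leaning in its favour: they put C9-C8 ahead, though not by enough on every measure for a firm call.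

What remains to look at is the product side: the place of H1 between O1 and C5, and the distance between the two fragments. There, 76% into the stretch of the path in which the bonds change, the electronic energy at B3LYP-D3(BJ)/def2-SVP in the gas phase stands at 24.2 kcal/mol above the minimum at the reactant end of the path; C5-H1 is 1.09 Å long (bond order 0.81), O1-H1 is 1.61 Å long (0.09), C9-C8 is 2.36 Å long (0.07).

Does anything interrupt the way between the two ends? As to the form of the path, the blind forecast that the path would run in one stage holds: the path runs in one stage.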